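Notes to self on one swap. The diene is furan, `[cH:1]1[cH:3][cH:2]o[cH:9]1`, in both reactions, and its carbons bonded to oxygen are C2 and C9. The alkene is `[CH2:6]=[C:8](C)[N+](=O)[O-]` in the nitro member and `[CH2:6]=[C:8](C)C=O` in the formyl member. In each alkene a methylene end, C6, is double-bonded to C8, and C8 carries a methyl group and the group that varies. Two bonds form: C2-C6 and C9-C8. C3-C1 rises to a double bond, while C2-C3, C1-C9 and C6-C8 each drop to a single bond. The swapped group therefore stands directly on an atom that gains a bond.

From the structures one would expect the barrier to hang mainly on how strongly the group on C8 pulls density out of the alkene. The forecaster reasoned that the nitro group would be the stronger acceptor and would polarise the double bond harder than the formyl group. The forecaster argued that the formyl member would also have to reach its s-cis arrangement, at a cost inside its barrier. No such toll was expected for the nitro member. The forecaster concluded that the nitro member would have the lower barrier, and it guessed a size for the gap.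

Now the energies. Barriers are counted from the separated molecules; unless something else is named they are given in electronic energy, in the gas phase, at ωB97M-V/def2-TZVP//B3LYP-D3(BJ)/def2-SVP. The blind forecast that the nitro member would have the lower barrier holds: the barrier in electronic energy above the separated molecules at ωB97M-V/def2-TZVP//B3LYP-D3(BJ)/def2-SVP in the gas phase for the formyl member, 22.5 kcal/mol, is higher than that for the nitro member, 19.4 kcal/mol. As for the size of the gap, the blind forecast of 2.5 kcal/mol for the gap by which the nitro member would lie below the other, both barriers taken in electronic energy above the separated molecules at ωB97M-V/def2-TZVP//B3LYP-D3(BJ)/def2-SVP in the gas phase, came out 0.6 kcal/mol too small, which counts as a hit. With the formyl group on C8 swapped for the nitro group, the barrier in electronic energy above the separated molecules at ωB97M-V/def2-TZVP//B3LYP-D3(BJ)/def2-SVP in the gas phase of the nitro member lies 3.1 kcal/mol below that of the formyl member.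

On to the transition states, both exo. By bond order is meant the Wiberg bond order in the IAO basis, at B3LYP-D3(BJ)/def2-SVP. The varied group stands on C8. The bond to ask about next is C9-C8, the new bond at that carbon. The share of its change in bond order that C9-C8 has made at the transition state of the nitro member, 31%, is larger than that at the transition state of the formyl member, 25%. Then the other new bond, C2-C6, at the methylene carbon, and the mean over the pair. The two members are about the same in the mean share of their change in bond order that the two forming bonds have made and the share of its change in bond order that C2-C6 has made, all at the transition state. Each member's pair on its own: at the transition state of the nitro member, C2-C6 is further along than C9-C8, and at the transition state of the formyl member, C9-C8 is less advanced than C2-C6.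

How evenly do the two new bonds come in? The synchronicity at the transition state of the formyl member, 0.58, is smaller than that at the transition state of the nitro member, 0.70. And the place of the saddle point on the path? The transition state is central in both members.

Where the step ends is the next thing to note: the reaction energy in electronic energy between the separate, relaxed molecules of the two sides at ωB97M-V/def2-TZVP//B3LYP-D3(BJ)/def2-SVP in the gas phase for the nitro member, -14.7 kcal/mol, is lower than that for the formyl member, -9.9 kcal/mol. A last look at the two barriers: the barrier in electronic energy above the separated molecules at B3LYP-D3(BJ)/def2-SVP in the gas phase for the formyl member, 17.4 kcal/mol, is higher than that for the nitro member, 15.2 kcal/mol.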